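What happens to the bonds when propene meets this aldehyde, and how far is a barrier of such a step corrected?

Look at the groups on the reacting atoms as `C[CH:3]=[CH2:1].N/C(O)=C\[CH:2]=O>>C[CH:3]([C:2](=O)/C=C(\N)O)[CH3:1]` draws them: a methyl group sits on C3, and C2 bears a double-bonded oxygen and the hydrogen H2. Sorted by what happens to the bonds, this step stands with steps that start from two molecules, from a public data set, recomputed at one level, in which likewise a carbon-carbon bond forms, a carbon-hydrogen bond forms, a carbon-hydrogen bond breaks and a carbon-carbon double bond becomes a single bond. Membership goes by the changing bonds and by which of them share an atom, not by what else the molecules bear; the largest member has 10 non-hydrogen atoms.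

One molecule is propene. Its double bond joins C3, which also bears one hydrogen, to C1, a methylene end with two hydrogens. The partner is an aldehyde, and C2 is its aldehyde carbon. Next to C2 stands a carbon-carbon double bond, and the outer carbon of that double bond carries an amino group and a hydroxy group.

Which bonds must change? C2-H2 breaks and C1-H2 forms, which hands H2 from the aldehyde carbon to the methylene end. In the same step C3-C2 forms, and C3-C1 drops to a single bond. At the saddle point C1, C3, C2 and H2 make up a ring of four atoms. The product is a ketone: C2 now bears C3 in the place of H2. C3 is now a carbon with one hydrogen and two methyl groups, one of them C1, which bears the former H2 as its third hydrogen.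

One level throughout, B3LYP-D3(BJ)/def2-SVP, geometries and harmonic frequencies included; 298.15 K, ideal gases at 1 atm each; in this class two molecules meet at the saddle point; each barrier is taken from the separated molecules. From electronic to Gibbs free energy a barrier adds three changes: zero-point energy, thermal enthalpy, and entropy times minus the temperature. The electronic barrier of this step, 67.9 kcal/mol, becomes 79.5 kcal/mol in free energy: the correction amounts to +11.6 kcal/mol. By itself the entropy term is +12.8 kcal/mol: two molecules that moved freely are one unit at the saddle point, and that motion is now vibration. In the 72 steps counted for this class the median correction is +12.5 kcal/mol, four in five from +10.0 kcal/mol to +14.5 kcal/mol; this step's correction lies inside that range. The rule to carry over: electronic barrier plus 12.5 kcal/mol gives the barrier in free energy, within 2.5 kcal/mol for at least four in five counted steps. 67.9 kcal/mol plus 12.5 kcal/mol makes 80.4 kcal/mol; computed: 79.5 kcal/mol; the gap, 0.9 kcal/mol, lies inside the margin.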